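Look with me at the two molecules as they are drawn, `CS(=O)(=O)[C:6](C)=[CH2:1]` and `C[C:9](=[O:7])[O:3][OH:4]`. What sits on the reacting atoms? C6 carries a methyl group and the methylsulfonyl group, and it is doubly bonded to C1, a plain methylene end. In the other molecule O4 is the outer oxygen of the peroxy group: it holds H4 and is tied through O3 to the carbonyl carbon C9, whose doubly bonded oxygen is O7.

Now read the products, `CS(=O)(=O)[C@:6]1(C)[CH2:1][O:4]1` and `C[C:9]([OH:7])=[O:3]`. O4 ends up bonded to both carbons, so a three-membered ring is drawn there. C1-O4 forms and C6-O4 forms. What must be given up for that? O4-O3 breaks and O4-H4 breaks, while H4-O7 forms, so the hydrogen ends on the former carbonyl oxygen. C1-C6 drops to a single bond. In the acid that leaves, O3-C9 rises to a double bond and C9-O7 drops to a single bond. The whole change reads `CS(=O)(=O)[C:6](C)=[CH2:1].C[C:9](=[O:7])[O:3][OH:4]>>CS(=O)(=O)[C@:6]1(C)[CH2:1][O:4]1.C[C:9]([OH:7])=[O:3]`.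

The saddle point and the minima on both sides were optimised at B3LYP-D3(BJ)/def2-SVP; every other level is a single point on those geometries. How high is the barrier, and how does its value differ when you name another level? Before any energy you need the convention: barriers are counted from the separated molecules; unless something else is named they are given in electronic energy, in the gas phase, at B3LYP-D3(BJ)/def2-SVP.

Take the shifts before the barriers themselves. What does the dispersion term contribute? In the calculation, at B3LYP-D3(BJ)/def2-SVP, in electronic energy, the D3(BJ) dispersion term lowers the barrier, counted from the separated molecules, by 5.6 kcal/mol. Keep the same method and take the other basis set: set against B3LYP-D3(BJ)/def2-SVP, B3LYP-D3(BJ)/6-31G(d)//B3LYP-D3(BJ)/def2-SVP moves the barrier, counted from the separated molecules, by 0.9 kcal/mol, which counts as about the same, both in electronic energy in the gas phase. Then turn to the two remaining levels. For the one, set against B3LYP-D3(BJ)/def2-SVP, M06-2X/6-311+G(d,p)//B3LYP-D3(BJ)/def2-SVP raises the barrier, counted from the separated molecules, by 13.9 kcal/mol, both in electronic energy in the gas phase. For the other, set against B3LYP-D3(BJ)/def2-SVP, M06-2X/def2-TZVP//B3LYP-D3(BJ)/def2-SVP raises the barrier, counted from the separated molecules, by 16.8 kcal/mol, both in electronic energy in the gas phase.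

And the barriers themselves, in that order of levels? As computed, the barrier in electronic energy above the separated molecules in the gas phase, always with the saddle point and the minima on both sides as optimised at B3LYP-D3(BJ)/def2-SVP, comes to 12.8 kcal/mol at B3LYP-D3(BJ)/def2-SVP, 18.4 kcal/mol at B3LYP/def2-SVP, 11.9 kcal/mol at B3LYP-D3(BJ)/6-31G(d), 26.7 kcal/mol at M06-2X/6-311+G(d,p) and 29.6 kcal/mol at M06-2X/def2-TZVP. Outside that comparison, ωB97M-V/def2-TZVP, which benchmarks usually find more accurate, gives this step a barrier of 25.3 kcal/mol on the same geometries.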